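`C/[N:5]=[N+:8](\C)[N-:3]C(=O)C(F)(F)F.c1coc([C:6]#[CH:2])c1>>C[N:5]1[N:8](C)[N:3](C(=O)C(F)(F)F)[C:6](c2ccco2)=[CH:2]1`

`COC(=O)[N-:3]/[N+:8](C)=[N:5]/C.c1coc([C:6]#[CH:2])c1>>COC(=O)[N:3]1[N:8](C)[N:5](C)[CH:2]=[C:6]1c1ccco1`

One class holds both reactions shown: taken from left to right as drawn, either one is a 1,3-dipolar cycloaddition of an azimine to an alkyne.

The single change between the two structures is the group on N3: the trifluoroacetyl member carries a trifluoroacetyl group there, the methoxycarbonyl member a methoxycarbonyl group. On the left-hand side of each reaction stand two separate molecules. One is an azimine, an open chain of N5, N8 and N3, with a methyl group on N5, a methyl group on N8, a double bond between N5 and N8, a formal positive charge on N8 and a formal negative charge on N3. The other, the same in both members, is an alkyne with a furan ring on C6 and a hydrogen on C2. On the right-hand side stands one molecule, built on a ring of five atoms in the sequence N5, N8, N3, C6, C2. Two bonds are new there: N5-C2 forms, and N3-C6 forms. No link between two atoms is gone. N5-N8 drops to a single bond, the triple bond C2-C6 stands as a double bond on the right-hand side, and the formal charges on N8 and N3 are gone. On both sides of both reactions the changed group is bonded through its carbonyl carbon to N3, an atom of the new N3-C6 bond. The parts in which the two groups differ, a trifluoromethyl group and a methoxy group, stand on that carbonyl carbon, which is next to N3.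

The same structures, those optimised at B3LYP-D3(BJ)/def2-SVP, are used at both levels; lower means more negative or less positive, and a lower member is named only where the two differ by more than 1.0 kcal/mol; only the level changes; the reaction energies stay electronic and in the gas phase; for both members the reaction energy is taken between the separate, relaxed molecules of the two sides, right-hand side less left-hand side. At B3LYP/def2-SVP, -56.7 kcal/mol is computed as the reaction energy of the trifluoroacetyl member, -57.9 kcal/mol as that of the methoxycarbonyl member; the two differ by 1.2 kcal/mol, with the methoxycarbonyl member the lower. The trifluoroacetyl member has a reaction energy of -65.7 kcal/mol at B3LYP-D3(BJ)/def2-SVP, the methoxycarbonyl member one of -65.9 kcal/mol; the two differ by 0.2 kcal/mol: too close to call. On paper, the methoxycarbonyl member's reaction forwards and the trifluoroacetyl member's backwards add up to an exchange, whose energy is the methoxycarbonyl member's reaction energy less the trifluoroacetyl member's. Between B3LYP/def2-SVP and B3LYP-D3(BJ)/def2-SVP the shifts in reaction energy are -9.0 kcal/mol for the trifluoroacetyl member, -8.0 kcal/mol for the methoxycarbonyl member; the difference was -1.2 kcal/mol and becomes -0.2 kcal/mol: a change of 1.0 kcal/mol. In this class, where 570 pairs of 377 reactions are counted, a pair's difference changes by a median of 0.4 kcal/mol, against 8.0 kcal/mol for a reaction energy alone, both as sizes; in eight pairs out of ten the change is 0.9 kcal/mol or less; of 460 pairs with a lower member at B3LYP/def2-SVP, that member is still the lower at B3LYP-D3(BJ)/def2-SVP in 424, the other one in none, and the call is too close in 36; this pair is part of that count. Given a further pair from this class, the difference at B3LYP/def2-SVP is kept as the estimate at B3LYP-D3(BJ)/def2-SVP, with 0.9 kcal/mol either way covering eight cases out of ten; the ranking is kept in 424 of 460 ranked pairs; for a single reaction energy the median shift is 8.0 kcal/mol, two times the difference's 0.4 kcal/mol or more; agreement between the two settings is counted; the accuracy of either level is a separate matter. In this pair the difference changes by 1.0 kcal/mol, outside the rule's 0.9 kcal/mol; the ranking that can be given at B3LYP/def2-SVP, with the methoxycarbonyl member lower, is too close to call at B3LYP-D3(BJ)/def2-SVP.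

How often such an estimate holds was counted on some computed cases of the class; for further cases it may hold less often.

B3LYP-D3(BJ)/def2-SVP puts the reaction energies too low: on the same geometries ωB97M-V/def2-TZVP gives -62.1 kcal/mol for the trifluoroacetyl member and -63.9 kcal/mol for the methoxycarbonyl member. By those values the methoxycarbonyl member has the lower reaction energy.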